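`C[Si](C)(C)C[C:8]1=[C:3](C#N)[C@H:6]2O[C@@H:4]1[CH:5]=[CH:9]2`

The bonds at stake are C6-C9 and C4-C5, in this reaction as drawn: `C[Si](C)(C)C[C:8]1=[C:3](C#N)[C@H:6]2O[C@@H:4]1[CH:5]=[CH:9]2>>C[Si](C)(C)C[c:8]1[c:3](C#N)[cH:6]o[cH:4]1.[CH:9]#[CH:5]`. As drawn, from left to right, this step is a retro-Diels-Alder loss of an alkyne from a 7-oxanorbornadiene to a furan.

Left side first. The reactant is one bicyclic molecule, a six-membered carbon ring spanned by an oxygen bridge. The oxygen links C6 and C4, and each of these two bridgehead carbons carries one hydrogen. Two carbon links run between them. One is C3 and C8, joined by a double bond: C3 bears the cyano group, and C8 bears the trimethylsilylmethyl group, a methylene attached to a silicon with three methyl groups. The other is C5 and C9, joined by a double bond, with one hydrogen on each.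

The right side has two molecules. One is acetylene, built from C5 and C9 and their hydrogens. The other is the substituted furan, a five-membered ring of four carbons and one oxygen.

Across the arrow, C6-C9 and C4-C5 are gone, and no two atoms that were apart become bonded. C5-C9 is a triple bond in acetylene. Written with localised bonds, the furan has C6-C3 and C8-C4 as double bonds, and C3-C8 drops to a single bond.

All energies are electronic energies in the gas phase; the geometries come from B3LYP-D3(BJ)/def2-SVP and stay the same at both levels; each reaction energy is taken between the separate, relaxed molecules of the two sides. The reaction energy of this step is 19.7 kcal/mol at B3LYP-D3(BJ)/def2-SVP, 14.9 kcal/mol at B3LYP-D3(BJ)/def2-TZVP: the reaction energy shifts by -4.8 kcal/mol. Among the 242 steps counted for this class, the shift has a median of -4.5 kcal/mol, eight of ten from -6.1 kcal/mol to -3.8 kcal/mol; this step, one of those counted, lies inside that span. With a further step of this class in hand, its reaction energy at B3LYP-D3(BJ)/def2-SVP less 4.5 kcal/mol stands for the one at B3LYP-D3(BJ)/def2-TZVP; the margin is 1.6 kcal/mol, as far as that span reaches from the median; such a margin covers the move from one level to the other and says nothing of the error left at the second. Worked on this step, 19.7 kcal/mol less 4.5 kcal/mol makes 15.2 kcal/mol; the calculation at B3LYP-D3(BJ)/def2-TZVP has 14.9 kcal/mol; the difference, 0.3 kcal/mol, is inside the margin.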